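`c1c(-c2c(OC)cc(c(F)c2)F)ccc(c1)OCc1cc[cH:3][c:6]([C:2]([N:4]([CH3:7])[CH2:1]C(O)O)=[O:5])c1`

On nitrogen N4 of `c1c(-c2c(OC)cc(c(F)c2)F)ccc(c1)OCc1cc[cH:3][c:6]([C:2]([N:4]([CH3:7])[CH2:1]C(O)O)=[O:5])c1` sit the methyl carbon C7 and the methylene carbon C1, which leads on to a carbon bearing a pair of hydroxyl groups; on the carbonyl carbon C2 sit O5 and the ring carbon C6. The step is a turn about the bond from carbon to nitrogen in a tertiary amide. Around the bond C2-N4, then, the methyl and the methylene carbons swing past O5 and C6. C6 belongs to a benzene ring, with C3 as a ring neighbour carrying hydrogen. At a meta position that ring holds a methyleneoxy link to a second benzene ring, which bears a further benzene ring with a methoxy group and a pair of fluorines, all remote from the moving part. The source of coordinates and energies is a neural network potential, OrbMol v2. The drawing leaves several questions open. Which group on N4 faces O5 at each end? What becomes of the bond C2-N4 and the nitrogen on the way round? Does the carbonyl bond respond? Does the ring at C6 take part? What does the turn cost?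

In the first minimum C1 stands on the side of O5, and in the second minimum C7 does. The dihedral angle O5-C2-N4-C7 goes from about 165° through 63° in the transition structure to about 0°. The dihedral angle O5-C2-N4-C1 moves from about -5° in the first minimum to -72° in the transition structure and to about -160° in the second minimum. At the saddle point both groups on N4 lean toward O5, one on each face of the carbonyl plane. C2-N4 comes to 1.43 Å in the transition state, against 1.36 Å in the first minimum and 1.36 Å in the second minimum. In the first minimum the angle sum at N4 is 360°, at the saddle point about 340°, in the second minimum 357°. C2-O5 moves from 1.22 Å through 1.21 Å at the saddle point to 1.22 Å. C6-C2 turns as well on the way. The twist about C6-C2 (zero when flat) is about 40° in the first minimum, about 5° at the saddle and about 50° in the second minimum. C2-C6 is 1.50 Å in the first minimum, 1.49 Å at the transition state and 1.50 Å in the second minimum. OrbMol v2 aims to copy ωB97M-V/def2-TZVPD. The last question remains, and the energies answer it. Energies are gas-phase electronic energy, measured from the first minimum, if nothing else is said. The turn demands a climb of 17.3 kcal/mol in electronic energy to the saddle point and a free energy barrier of 16.8 kcal/mol at 298 K and one atmosphere (low modes treated after Grimme). The path began from one initial conformer. The second minimum faces 12.9 kcal/mol in electronic energy for the reverse step. The end lies 4.4 kcal/mol above the start in electronic energy. In free energy at 298 K the end lies at 3.8 kcal/mol against the start. Only one of the two paths over the top was followed.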